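How high is the barrier for `[NH:1]=[NH:3].C/[N:8]=[CH:6]/C1CC1>>C[NH:8][CH2:6]C1CC1.[N:1]#[N:3]`, and what does its transition state look like?

The forecaster thought of dinitrogen on seeing these structures, and it reasoned that forming that molecule would supply a strong driving force. The step drawn here, read from left to right, is a transfer of two hydrogens from cis-diimide to an imine. Partner A is `[NH:1]=[NH:3]`, which bears N1, N3, H1 and H3, and partner B is `C/[N:8]=[CH:6]/C1CC1`, which bears C6 and N8.

Before going further, read the labels on the drawing with me. In partner A, H1 sits on N1 and H3 sits on N3, and N1 and N3 share a double bond. Partner A holds the two hydrogens that move. In partner B, C6 and N8 share a double bond. N8 carries a methyl group, while C6 carries a hydrogen and a cyclopropyl ring. The bonds of the methyl group and the ring are drawn alike on both sides of the arrow.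

Now follow the two hydrogens. H1 goes from N1 to C6, and H3 goes from N3 to N8. H1-C6 and H3-N8 form, while H1-N1 and N3-H3 break. N1-N3 rises to a triple bond, N1 and N3 leave as dinitrogen, and C6-N8 drops to a single bond. In the product, C6 bears two hydrogens and the ring, and N8 bears one hydrogen and the methyl group.

With that picture in hand, we can return to the forecast. From the driving force, the forecaster concluded that the step would be strongly exothermic. The transition state should therefore be early, coming before the midpoint of the path. The forecaster expected N3-H3 to be stretched moderately, and H1-C6 should still be long at that point. For the height of the barrier, the forecaster compared the imine with an alkene facing the same diimide. The forecaster judged that a polar imine with a basic nitrogen to accept a hydrogen should have a barrier a little below that of the alkene.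

Let us now leave the forecast and turn to the calculation, beginning with the energies. What follows is electronic energy at ωB97M-V/def2-TZVP on geometries from B3LYP-D3(BJ)/def2-SVP in the gas phase wherever nothing else is named, with each barrier counted from the separated molecules. For the whole step, the calculation gives a reaction energy of -71.3 kcal/mol in electronic energy between the separate, relaxed molecules of the two sides at ωB97M-V/def2-TZVP//B3LYP-D3(BJ)/def2-SVP in the gas phase. The climb comes out as a barrier of 4.5 kcal/mol in electronic energy above the separated molecules at ωB97M-V/def2-TZVP//B3LYP-D3(BJ)/def2-SVP in the gas phase. The blind forecast of 23.0 kcal/mol for the barrier in electronic energy above the separated molecules at ωB97M-V/def2-TZVP//B3LYP-D3(BJ)/def2-SVP in the gas phase was 18.5 kcal/mol too high.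

Next comes the geometry. The path has a single stage, and its saddle point has a single imaginary frequency of 963i cm-1. Start with the bond that H3 leaves. The path holds an N3-H3 distance of 1.05 Å at the reactant end of the path and an N3-H3 distance of 1.19 Å at the transition state. The forecast of 1.25 Å for N3-H3 was 0.06 Å too long, which counts as a hit. For the bond that H1 leaves, the path holds an H1-N1 distance of 1.05 Å at the reactant end of the path and an H1-N1 distance of 1.16 Å at the transition state.

Turn now to the bonds that form. H1 lands on C6, where the path holds an H1-C6 distance of 1.12 Å at the product end of the path and an H1-C6 distance of 1.65 Å at the transition state. The forecast of 1.55 Å for H1-C6 was 0.10 Å too short, which counts as a hit. H3 lands on N8, where the path holds an H3-N8 distance of 1.02 Å at the product end of the path and an H3-N8 distance of 1.41 Å at the transition state.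

You also asked what the transition state looks like, and energy helps with that. Each partner pays to reach this geometry, and the electronic distortion energy of partner A at B3LYP-D3(BJ)/def2-SVP in the gas phase, 12.2 kcal/mol, is larger than that of partner B, 5.5 kcal/mol. Against that cost stands an electronic interaction energy of -23.1 kcal/mol between the two distorted partners at the transition state at B3LYP-D3(BJ)/def2-SVP in the gas phase. Between the separate partners, the gap from the HOMO of partner B to the LUMO of partner A at B3LYP-D3(BJ)/def2-SVP, 5.2 eV, is smaller than the gap from the HOMO of partner A to the LUMO of partner B at B3LYP-D3(BJ)/def2-SVP, 6.6 eV.

Lengths and energies give one view, and the electrons give another. Bond orders are Wiberg bond orders in the IAO basis and charges are IAO charges, at B3LYP-D3(BJ)/def2-SVP. At the saddle point, partner A has given up 0.07 e of charge at the transition state, and partner B has taken up 0.07 e of charge at the transition state. On N1 the path holds a charge of -0.23 e on N1 at the reactant end of the path and a charge of -0.13 e on N1 at the transition state. On C6 it holds a charge of 0.06 e on C6 at the reactant end of the path and a charge of -0.04 e on C6 at the transition state.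

Now look at the bonds themselves. In the forming pair, the bond order of H3-N8 at the transition state, 0.32, is larger than that of H1-C6, 0.21. In the breaking pair, the bond order of H1-N1 at the transition state, 0.69, is larger than that of N3-H3, 0.59. The two bonds between heavy atoms carry a bond order of 2.21 for N1-N3 at the transition state and a bond order of 1.52 for C6-N8. On the forming side, H1-C6 stands at 23% of its change in bond order, and H3-N8 stands at 32% of its change in bond order. On the breaking side, H1-N1 stands at 20% of its change in bond order, and N3-H3 stands at 32% of its change in bond order. The four forming and breaking bonds have made 27% of their change in bond order on average. As for the look of this saddle point, the blind forecast that the transition state would be early holds: this is an early transition state.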